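`C[C:5](C)=[S+:7][O-:3].C[Si](C)(C)C[C:6]#[CH:9]>>C[Si](C)(C)C[C:6]1=[CH:9][C:5](C)(C)[S:7][O:3]1`

`C[C:5](C)=[S+:7][O-:3].O=[N+]([O-])c1ccc([C:6]#[CH:9])cc1>>C[C:5]1(C)[S:7][O:3][C:6](c2ccc([N+](=O)[O-])cc2)=[CH:9]1`

The two reactions drawn here belong to one class: read from left to right, each is a 1,3-dipolar cycloaddition of a sulfine (a thiocarbonyl oxide) to an alkyne.

What stays the same in both reactions is the sulfine. It is a chain of three atoms, C5, S7 and O3, with two methyl groups on C5, a double bond C5-S7, a formal positive charge on S7 and a formal negative charge on O3. Its partner in each case is a terminal alkyne, with a triple bond C6-C9 and one hydrogen on C9. In the (trimethylsilyl)methyl member and the 4-nitrophenyl member alike, two bonds form: C5-C9 forms between the carbon of the sulfine and the terminal carbon of the alkyne, and O3-C6 forms between the oxygen of the sulfine and the substituted carbon of the alkyne. C5-S7 drops to a single bond, and C6-C9 is drawn as a double bond in the product.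

The one group that is changed stands directly on C6, an atom that takes a new bond. In the (trimethylsilyl)methyl member, C6 carries a methylene carbon, which is attached to a silicon atom bearing three methyl groups. In the 4-nitrophenyl member, C6 carries a benzene ring, with a nitro group at the para position.

Each product is a five-membered ring of C5, S7, O3, C6 and C9, without formal charges, in which sulfur is bonded to oxygen. C5 keeps its two methyl groups, C9 its hydrogen and C6 the changed group.

Every barrier below is an electronic energy in the gas phase; both members' barriers are counted from the separated molecules; one set of geometries, from B3LYP-D3(BJ)/def2-SVP, serves both levels; two barriers that lie 1.0 kcal/mol or less apart count as too close to call.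

At B3LYP-D3(BJ)/def2-SVP, the (trimethylsilyl)methyl member has a barrier of 11.1 kcal/mol and the 4-nitrophenyl member one of 11.9 kcal/mol: the two lie 0.8 kcal/mol apart, too close to call.

The (trimethylsilyl)methyl member's barrier stands at 19.9 kcal/mol and the 4-nitrophenyl member's at 18.4 kcal/mol at B3LYP-D3(BJ)/def2-TZVP; the gap is 1.5 kcal/mol, and the lower barrier is the 4-nitrophenyl member's.

Set against B3LYP-D3(BJ)/def2-SVP, B3LYP-D3(BJ)/def2-TZVP moves the (trimethylsilyl)methyl member's barrier by +8.8 kcal/mol and the 4-nitrophenyl member's by +6.5 kcal/mol; with its sign, as the 4-nitrophenyl member's barrier less the (trimethylsilyl)methyl member's, the gap reads +0.8 kcal/mol and then -1.5 kcal/mol: a move of 2.3 kcal/mol.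

With 613 pairs of 496 reactions of this class counted, the median size of a barrier's move is 8.1 kcal/mol, that of a gap's move 0.6 kcal/mol; 1.0 kcal/mol or less is the move of eight gaps in ten; taken over the 310 pairs whose gap is called at B3LYP-D3(BJ)/def2-SVP: the same order at B3LYP-D3(BJ)/def2-TZVP in 244, the other order in none, too close to call in 66; this pair is one of those counted.

Where a further pair of the class comes in, the gap at B3LYP-D3(BJ)/def2-SVP carries over to B3LYP-D3(BJ)/def2-TZVP as it is, within 1.0 kcal/mol in eight cases of ten; against a gap's 0.6 kcal/mol, a barrier's own median move is 8.1 kcal/mol: twice as much or more; none of these numbers says how accurate either level is.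

This pair's gap moves by 2.3 kcal/mol, beyond the allowance of 1.0 kcal/mol; at B3LYP-D3(BJ)/def2-SVP the two are too close to call; at B3LYP-D3(BJ)/def2-TZVP the 4-nitrophenyl member has the lower barrier.

How often such an estimate holds was counted on some computed cases of the class; for further cases it may hold less often.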